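On the left of `CC(C)CO[C:8](=[O:4])[N:1](C)[SiH3:9]>>CC(C)CO/[C:8]([O:4][SiH3:9])=[N:1]\C`, N1 carries a methyl group, the silyl group on Si9 and the carbonyl carbon C8, while C8 also bears O4 and the oxygen of the isobutoxy group. On the right, Si9 sits on O4 and C8 keeps the isobutoxy oxygen. Si9-O4 forms and Si9-N1 breaks in the same step; N1-C8 rises to a double bond and C8-O4 drops to a single bond. As drawn, from left to right, this step is a 1,3-shift of a silyl group from nitrogen to oxygen.

From these structures the forecaster pictured silicon briefly bridging N1 and O4 in a tight ring. It reasoned that silicon would tolerate such bridging. It also reasoned that the ring should still cost energy and that the carbonyl oxygen should be a weak nucleophile. With only hydrogens on silicon, little hindrance would be expected in the ring. For the energy of the step, two opposing effects were expected. The forecaster reasoned that silicon would gain from the stronger silicon-oxygen bond and from leaving a silicon-nitrogen bond weakened by the conjugation of the nitrogen lone pair with the carbonyl. It argued that the intact carbonyl of the carbamate should be the better-stabilised arrangement. It concluded that the product should lie above the reactant.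

What follows is electronic energy at ωB97M-V/def2-TZVP on geometries from B3LYP-D3(BJ)/def2-SVP in the gas phase, with each barrier counted from the minimum at the reactant end of the path, wherever nothing else is named. The calculation finds a 17.1 kcal/mol barrier in electronic energy above the minimum at the reactant end of the path at ωB97M-V/def2-TZVP//B3LYP-D3(BJ)/def2-SVP in the gas phase. The blind forecast of 25.0 kcal/mol for the barrier in electronic energy above the minimum at the reactant end of the path at ωB97M-V/def2-TZVP//B3LYP-D3(BJ)/def2-SVP in the gas phase came out 7.9 kcal/mol too high.

The kinds of energy come next. Zero-point energy is the energy of vibration that a structure retains even in its lowest vibrational level. With that term the step has a 16.6 kcal/mol barrier in electronic energy with zero-point energy above the minimum at the reactant end of the path at ωB97M-V/def2-TZVP//B3LYP-D3(BJ)/def2-SVP in the gas phase. Enthalpy brings a 16.3 kcal/mol barrier in enthalpy above the minimum at the reactant end of the path at ωB97M-V/def2-TZVP//B3LYP-D3(BJ)/def2-SVP in the gas phase. In free energy the saddle point stands at a 16.8 kcal/mol barrier in free energy (harmonic, 1 atm) above the minimum at the reactant end of the path at ωB97M-V/def2-TZVP//B3LYP-D3(BJ)/def2-SVP in the gas phase. The low-mode variant comes to a 16.8 kcal/mol barrier in free energy (low modes after Grimme, 1 atm) above the minimum at the reactant end of the path at ωB97M-V/def2-TZVP//B3LYP-D3(BJ)/def2-SVP in the gas phase. The standard state comes last, with a 16.8 kcal/mol barrier in free energy (harmonic, 1 M) above the minimum at the reactant end of the path at ωB97M-V/def2-TZVP//B3LYP-D3(BJ)/def2-SVP in the gas phase and a 16.8 kcal/mol barrier in free energy (low modes after Grimme, 1 M) above the minimum at the reactant end of the path at ωB97M-V/def2-TZVP//B3LYP-D3(BJ)/def2-SVP in the gas phase.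

The level of theory is the other thing to vary. Level after level on the same structures (the saddle point and the minima on both sides, from B3LYP-D3(BJ)/def2-SVP), the barrier in electronic energy above the minimum at the reactant end of the path in the gas phase reads 19.4 kcal/mol at B3LYP-D3(BJ)/def2-SVP, 17.4 kcal/mol at B3LYP/6-31G(d), 16.5 kcal/mol at PBE0-D3(BJ)/def2-TZVP and 17.1 kcal/mol at ωB97M-V/def2-TZVP. Starting from the geometries' own level, going from B3LYP-D3(BJ)/def2-SVP to B3LYP/6-31G(d)//B3LYP-D3(BJ)/def2-SVP, in electronic energy in the gas phase, lowers the barrier, counted from the minimum at the reactant end of the path, by 2.0 kcal/mol. In the same way, going from B3LYP-D3(BJ)/def2-SVP to PBE0-D3(BJ)/def2-TZVP//B3LYP-D3(BJ)/def2-SVP, in electronic energy in the gas phase, lowers the barrier, counted from the minimum at the reactant end of the path, by 2.9 kcal/mol.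

The step ends at the silyl imidate drawn on the right. The calculation assigns it a reaction energy of 11.7 kcal/mol in electronic energy between the minima at the two ends of the path at ωB97M-V/def2-TZVP//B3LYP-D3(BJ)/def2-SVP in the gas phase. The geometries' own level has a reaction energy of 13.1 kcal/mol in electronic energy between the minima at the two ends of the path at B3LYP-D3(BJ)/def2-SVP in the gas phase. The blind forecast of 3.0 kcal/mol for the reaction energy in electronic energy between the minima at the two ends of the path at ωB97M-V/def2-TZVP//B3LYP-D3(BJ)/def2-SVP in the gas phase came out 8.7 kcal/mol too low.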